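Which bonds have to be made and broken between the labelled atoms of `[N-:8]=[N+:5]=[O:4].COC(=O)[C:2](OC(C)=O)=[CH2:1]>>COC(=O)[C@:2]1(OC(C)=O)[O:4][N:5]=[N:8][CH2:1]1`?

As drawn, from left to right, this step is a 1,3-dipolar cycloaddition of nitrous oxide to an alkene.

Two bonds form, O4-C2 and N8-C1. O4-N5 drops to a single bond, and C2-C1 drops to a single bond. None of the drawn bonds breaks outright.

What does each molecule bring to these bonds? Nitrous oxide is drawn as the chain N8, N5, O4, with a formal negative charge on N8 and a formal positive charge on N5. The alkene has a methylene end, C1, with two hydrogens. Its other end, C2, bears an acetoxy group through that group's oxygen and a methyl ester group through its carbonyl carbon.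

What is new in the product? It has a five-membered ring of O4, N5, N8, C1 and C2, and this ring holds a nitrogen-nitrogen double bond. The formal charges on N8 and N5 are gone. C2 is now a stereocentre that bears ring oxygen O4, ring carbon C1, the acetoxy group and the ester group.

Electronic energies in the gas phase, barriers from the separated molecules; both levels on geometries from B3LYP-D3(BJ)/def2-SVP. This step's barrier reads 32.4 kcal/mol at M06-2X/def2-TZVP and 30.0 kcal/mol at ωB97M-V/def2-TZVP, a move by -2.4 kcal/mol. Over 79 steps of the class, computed alike, that change has a median of -3.1 kcal/mol; its middle eight tenths run from -3.5 kcal/mol to -2.7 kcal/mol: this step lies over the upper end of that span. What carries over to a next step computed alike is the barrier at M06-2X/def2-TZVP plus the class's median, with an allowance of 0.4 kcal/mol, as an estimate of the barrier at ωB97M-V/def2-TZVP: it held in eight of ten or more of these steps. On this step itself the barrier at M06-2X/def2-TZVP lies 2.4 kcal/mol from the one at ωB97M-V/def2-TZVP; the median added brings it to 29.3 kcal/mol, 0.7 kcal/mol away: outside the allowance. The 79 steps counted include this step.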